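`O=C[C:1]([CH:9]=[CH2:6])=[CH2:4].C/[N:2]=[CH:3]/c1ccncc1`

Two bonds have to be made, C6-C3 and C4-N2, in the step `O=C[C:1]([CH:9]=[CH2:6])=[CH2:4].C/[N:2]=[CH:3]/c1ccncc1>>C[N:2]1[CH2:4][C:1](C=O)=[CH:9][CH2:6][C@H:3]1c1ccncc1`. What about bonds to break? None breaks outright. C1-C4 drops to a single bond, C6-C9 drops to a single bond, and C3-N2 drops to a single bond, while C9-C1 rises to a double bond. Now read the structures with me. C1 carries the aldehyde group, C4 is its methylene end, and C9 links C1 to the other methylene end, C6. In the partner, N2 carries a methyl group and C3 carries the pyridine ring. Walk around the product and you pass N2, C4, C1, C9, C6 and C3, a six-membered ring. The step drawn here, read from left to right, is a hetero-Diels-Alder reaction of a diene with a heterodienophile. At the saddle point the reacting atoms form a ring of six atoms, and the shape is exo.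

The saddle point and the minima on both sides were optimised at B3LYP-D3(BJ)/def2-SVP. Every other level you meet today is a single point on those structures. So what is open? In which direction does each of those levels shift the barrier, and by how much? What height does each one give? And what becomes of the reaction energy?

The setting, unless another is named: electronic energy, B3LYP-D3(BJ)/def2-SVP, the gas phase, with a barrier measured from the separated molecules.

Take the shifts one level at a time, beginning with the first single point. In the calculation, set against B3LYP-D3(BJ)/def2-SVP, B3LYP/6-31G(d)//B3LYP-D3(BJ)/def2-SVP raises the barrier, counted from the separated molecules, by 10.6 kcal/mol; both barriers are in electronic energy in the gas phase. What comes with the next level? Here, set against B3LYP-D3(BJ)/def2-SVP, B3LYP-D3(BJ)/def2-TZVP//B3LYP-D3(BJ)/def2-SVP raises the barrier, counted from the separated molecules, by 3.1 kcal/mol; both barriers are in electronic energy in the gas phase. Now you change the functional and keep the basis set of that last level. For this single point, set against B3LYP-D3(BJ)/def2-SVP, M06-2X/def2-TZVP//B3LYP-D3(BJ)/def2-SVP raises the barrier, counted from the separated molecules, by 5.0 kcal/mol; both barriers are in electronic energy in the gas phase. You have one more functional to try on that basis set. With it, set against B3LYP-D3(BJ)/def2-SVP, PBE0-D3(BJ)/def2-TZVP//B3LYP-D3(BJ)/def2-SVP moves the barrier, counted from the separated molecules, by 0.5 kcal/mol: the two values count as about the same; both barriers are in electronic energy in the gas phase.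

And the heights themselves, in the same order? In the calculation, the barrier in electronic energy above the separated molecules in the gas phase, always with the saddle point and the minima on both sides as optimised at B3LYP-D3(BJ)/def2-SVP, comes to 6.4 kcal/mol at B3LYP-D3(BJ)/def2-SVP, 17.0 kcal/mol at B3LYP/6-31G(d), 9.5 kcal/mol at B3LYP-D3(BJ)/def2-TZVP, 11.4 kcal/mol at M06-2X/def2-TZVP and 6.9 kcal/mol at PBE0-D3(BJ)/def2-TZVP.

Now turn to the two ends of the path, taking the levels in that order again. The geometry's own level comes with a -35.4 kcal/mol reaction energy at B3LYP-D3(BJ)/def2-SVP in the gas phase, in electronic energy, between the separate, relaxed molecules of the two sides. The first single point brings a -25.0 kcal/mol reaction energy at B3LYP/6-31G(d)//B3LYP-D3(BJ)/def2-SVP in the gas phase, in electronic energy, between the separate, relaxed molecules of the two sides. Next you have a -28.7 kcal/mol reaction energy at B3LYP-D3(BJ)/def2-TZVP//B3LYP-D3(BJ)/def2-SVP in the gas phase, in electronic energy, between the separate, relaxed molecules of the two sides. After that, the calculation has a -35.8 kcal/mol reaction energy at M06-2X/def2-TZVP//B3LYP-D3(BJ)/def2-SVP in the gas phase, in electronic energy, between the separate, relaxed molecules of the two sides. The line closes with a -40.1 kcal/mol reaction energy at PBE0-D3(BJ)/def2-TZVP//B3LYP-D3(BJ)/def2-SVP in the gas phase, in electronic energy, between the separate, relaxed molecules of the two sides.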